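The forecaster saw the structures, the bonds that change, the level and the medium, and it saw no number of the calculation. The step before it was `COC(OC)[CH2:7][CH2:4][S@+:3](C)[CH2-:2]>>C[S:3][CH3:2].COC(OC)[CH:7]=[CH2:4]`. As drawn, from left to right, this step is an alpha',beta elimination of a free sulfonium ylide over five centres, the ylide carbon taking the beta hydrogen, giving an alkene and a sulfide. C2 carries the formal negative charge and is bonded to S3, which carries the formal positive charge. S3 is also bonded to a methyl group and to C4. C4 is joined to C7, and C7 bears H7 and the carbon with the two methoxy groups. On the way to the products, H7-C2 forms, H7-C7 breaks, C4-S3 breaks and C7-C4 rises to a double bond. S3 leaves with C2 and the methyl group as a sulfide, while C7 and C4 stay in the alkene.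

The forecaster reasoned that C2 would serve as an internal base and would pull H7 off C7 while S3 departed from C4. The forecaster expected a large driving force because a ylide carbon should be a very strong base. It reasoned that the positive sulfur should activate C4 as well. It reasoned that the bent carbon-hydrogen-carbon arrangement of a cyclic transfer would add to the barrier. The forecaster expected the need to stretch a carbon-sulfur bond to add further. The forecaster concluded that the barrier would come from a balance of this pull against the bent geometry and the stretched bond. The forecaster expected both bonds to H7 to be clearly stretched at the saddle point, with H7-C2 the longer of the two. The forecaster concluded that the transition state would be central.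

The energies come next. Unless something else is named, an energy here is an electronic energy at ωB97M-V/def2-TZVP on geometries from B3LYP-D3(BJ)/def2-SVP in the gas phase, and a barrier is counted from the minimum at the reactant end of the path. In the calculation, the barrier in electronic energy above the minimum at the reactant end of the path in the gas phase, always with the saddle point and the minima on both sides as optimised at B3LYP-D3(BJ)/def2-SVP, comes to 10.9 kcal/mol at B3LYP-D3(BJ)/def2-SVP, 15.6 kcal/mol at M06-2X/6-311+G(d,p), 14.6 kcal/mol at ωB97X-D/def2-SVP, 19.0 kcal/mol at ωB97X-D/def2-TZVP and 19.7 kcal/mol at ωB97M-V/def2-TZVP. The blind forecast of 26.0 kcal/mol for the barrier in electronic energy above the minimum at the reactant end of the path at ωB97M-V/def2-TZVP//B3LYP-D3(BJ)/def2-SVP in the gas phase came out 6.3 kcal/mol too high. The step as a whole carries a reaction energy of -29.0 kcal/mol in electronic energy between the minima at the two ends of the path at ωB97M-V/def2-TZVP//B3LYP-D3(BJ)/def2-SVP in the gas phase. The medium is the following question. Going from the gas phase to the SMD (solvation model based on density) continuum model of acetonitrile at B3LYP-D3(BJ)/def2-SVP, in electronic energy, moves the barrier, counted from the reactant at its lowest located minimum, by 0.9 kcal/mol, which counts as about the same.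

The saddle point itself has a single imaginary frequency of 530i cm-1. Of the stretching of the three forming and breaking bonds in the imaginary mode, H7-C2 makes up 70%. Of the stretching of the three forming and breaking bonds in the imaginary mode, H7-C7 makes up 26%, and of the stretching of the three forming and breaking bonds in the imaginary mode, C4-S3 makes up 4%. How far has the hydrogen moved at that point? For the departing side, the optimised structures have H7-C7 measuring 1.10 Å at the reactant end of the path and H7-C7 measuring 1.23 Å at the transition state. The forecast of 1.35 Å for H7-C7 came out 0.12 Å too long. The receiving side has H7-C2 measuring 1.66 Å and H7-C2 measuring 1.10 Å at the product end of the path. The blind forecast of 1.45 Å for H7-C2 at the transition state came out 0.21 Å too short. What of the carbon-sulfur bond? The third bond shows C4-S3 measuring 1.88 Å at the reactant end of the path and C4-S3 measuring 2.32 Å at the transition state.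

The electrons are the remaining matter. The charges are IAO charges and the bond orders are of Wiberg's kind, in the IAO basis, at B3LYP-D3(BJ)/def2-SVP. The sulfur atom has S3 with a charge of 0.74 e at the reactant end of the path, beside S3 with a charge of 0.48 e at the transition state. The ylide carbon has C2 with a charge of -0.82 e at the reactant end of the path, beside C2 with a charge of -0.63 e at the transition state. The three bonds that form or break show a bond order of 0.30 for H7-C2, a bond order of 0.64 for H7-C7 and a bond order of 0.44 for C4-S3. The carbon-carbon bond of the coming alkene shows a bond order of 1.25 for C7-C4.

How far along the path does the saddle point stand? H7-C2 has made 30% of its change in bond order, H7-C7 has made 30% of its change in bond order, and C4-S3 has made 45% of its change in bond order. On average the three forming and breaking bonds stand at 35% of their change in bond order. The blind forecast that the transition state would be central does not hold: the transition state is early.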